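`CC(=O)N(C)[C:7]1=[C:9](C(F)(F)F)[C@@H:1]2CC[C@H:3]1[C:8]2=[O:4]>>CC(=O)N(C)[C:7]1=[CH:3]CC[CH:1]=[C:9]1C(F)(F)F.[C-:8]#[O+:4]`

`CCC[C:7]1=[C:9](C(F)(F)F)[C@H:1]2CC[C@@H:3]1[C:8]2=[O:4]>>CCC[C:7]1=[CH:3]CC[CH:1]=[C:9]1C(F)(F)F.[C-:8]#[O+:4]`

The two reactions shown share their class: either one, taken from left to right as drawn, is a cheletropic loss of carbon monoxide from a cyclic ketone to a diene.

The acetyl(methyl)amino member and the propyl member share one carbon skeleton. On the left-hand side of each stands a single bicyclic ketone: a six-membered carbocycle spanned by a one-carbon carbonyl bridge. The bridge carbon C8 bears O4 and is bonded to the two bridgehead atoms, C1 and C3. The ring double bond joins C7 and C9, with C7 bonded to C3 and C9 bonded to C1, and a trifluoromethyl group stands on C9. On the right-hand side of each stand two molecules: a cyclohexadiene and carbon monoxide. Two bonds are gone, C1-C8 and C3-C8, and no pair of atoms is newly bonded. C1-C9 rises to a double bond, C7-C3 rises to a double bond, and C9-C7 drops to a single bond. C8 and O4, doubly bonded in the ketone, are triply bonded in carbon monoxide. The changed group is the one on C7: an acetyl(methyl)amino group, attached through its nitrogen, in the acetyl(methyl)amino member, and a propyl group in the propyl member. On the left-hand side, C7 carries this group directly and stands next to C3, whose bond to C8 breaks. On the right-hand side, C7 is an inner carbon of the diene, bonded to C9 by a single bond and to C3 by a double bond.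

At neither level is a structure relaxed again: reactants and products stand as optimised at B3LYP-D3(BJ)/def2-SVP; what is compared throughout is the electronic reaction energy in the gas phase; both reaction energies are defined alike: the difference between the separate, relaxed molecules of the two sides, with the left-hand side subtracted; lower means further towards the negative; at 1.0 kcal/mol or less apart, two reaction energies are too close to call.

For the reaction energy at B3LYP-D3(BJ)/def2-SVP the calculation returns 14.6 kcal/mol for the acetyl(methyl)amino member and 12.3 kcal/mol for the propyl member: the propyl member is lower in reaction energy by 2.3 kcal/mol.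

At ωB97M-V/def2-TZVP the acetyl(methyl)amino member shows a reaction energy of 10.5 kcal/mol, the propyl member one of 8.9 kcal/mol, so that the propyl member lies 1.6 kcal/mol lower.

The propyl member's reaction energy less the acetyl(methyl)amino member's equals the energy of an exchange on paper, in which the propyl member's reaction runs forwards and the acetyl(methyl)amino member's backwards.

From B3LYP-D3(BJ)/def2-SVP to ωB97M-V/def2-TZVP, -4.1 kcal/mol is the shift of the acetyl(methyl)amino member's reaction energy and -3.4 kcal/mol that of the propyl member's; the difference reads -2.3 kcal/mol at B3LYP-D3(BJ)/def2-SVP and -1.6 kcal/mol at ωB97M-V/def2-TZVP and so changes by 0.7 kcal/mol.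

In this class, where 320 pairs of 264 reactions are counted, signs aside, the median is 4.5 kcal/mol for a reaction energy's shift and 0.5 kcal/mol for a difference's change, and 1.1 kcal/mol bounds the change in eight pairs out of ten; 192 pairs can be ranked at B3LYP-D3(BJ)/def2-SVP, and at ωB97M-V/def2-TZVP the ranking is unchanged in 148, reversed in none and lost, as too close, in 44; this pair was itself counted.

For a pair of the class that was not counted, take the difference as it stands at B3LYP-D3(BJ)/def2-SVP and use that value at ωB97M-V/def2-TZVP: eight pairs out of ten stay within 1.1 kcal/mol; of the 192 ranked pairs the ranking survives in 148; single reaction energies are shifted at least twice as much, 4.5 kcal/mol against 0.5 kcal/mol in the median; the accuracy of either level is not what these counts test.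

For this pair the rule is off by 0.7 kcal/mol, a miss within the 1.1 kcal/mol that covers eight pairs in ten; at B3LYP-D3(BJ)/def2-SVP as at ωB97M-V/def2-TZVP, the lower reaction energy belongs to the propyl member.

How often such an estimate holds was counted on some computed cases of the class; for further cases it may hold less often.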